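`[CH2:4]=[S+:2][O-:3].C[C:6](C)=[CH:9]c1ncco1>>C[C:6]1(C)[O:3][S:2][CH2:4][C@@H:9]1c1ncco1`

`[CH2:4]=[S+:2][O-:3].C[C:6](C)=[CH:9]C(F)(F)F>>C[C:6]1(C)[O:3][S:2][CH2:4][C@@H:9]1C(F)(F)F`

The two reactions drawn here belong to one class: read from left to right, each is a 1,3-dipolar cycloaddition of a sulfine (a thiocarbonyl oxide) to an alkene.

One change between the two drawings: the group on C9. The oxazol-2-yl member has an oxazol-2-yl ring there, a five-membered ring of three carbons, one nitrogen and one oxygen, attached through the carbon between the nitrogen and the oxygen. The trifluoromethyl member has a trifluoromethyl group there, one carbon bearing three fluorines. In both, the group is bonded directly to C9, an atom that gains a bond in the reaction.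

Everything else is shared. The sulfine is the same molecule in both members: C4 is a methylene end double-bonded to S2, S2 bears the formal positive charge and is single-bonded to O3, and O3 bears the formal negative charge. In the alkene, C6 carries two methyl groups and is double-bonded to C9, which carries one hydrogen beside the changed group.

Two bonds form: C4-C9 and O3-C6. C4-S2 drops to a single bond, and so does C9-C6. No bond breaks as drawn.

Each product is a neutral five-membered ring running C6, O3, S2, C4, C9, with the two methyl groups on C6 and the member's own group on C9.

At 1.0 kcal/mol or less a gap counts as too close to call; for either member a barrier is the height above the separated molecules; both media are asked on one set of geometries, optimised in the gas phase; every barrier below is an electronic energy at B3LYP-D3(BJ)/def2-SVP.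

In the gas phase the barrier is 8.1 kcal/mol for the oxazol-2-yl member and 5.7 kcal/mol for the trifluoromethyl member, a gap of 2.4 kcal/mol with the trifluoromethyl member as the lower.

The oxazol-2-yl member comes to a barrier of 9.2 kcal/mol in a conductor-like polarizable continuum model of toluene, the trifluoromethyl member to one of 7.1 kcal/mol: the trifluoromethyl member has the lower one, by 2.1 kcal/mol.

The barriers move by +1.1 kcal/mol for the oxazol-2-yl member and by +1.4 kcal/mol for the trifluoromethyl member between the gas phase and the conductor-like model of toluene; the gap, the trifluoromethyl member's barrier less the oxazol-2-yl member's, goes from -2.4 kcal/mol to -2.1 kcal/mol: a move of 0.3 kcal/mol.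

Over 436 counted pairs, made of 356 reactions of this class, barriers move by 1.2 kcal/mol in the median, gaps by 0.3 kcal/mol, each taken without its sign; in eight of ten pairs the gap moves by 0.6 kcal/mol at most; of the 297 pairs whose gap is called in the gas phase, the order is kept in the conductor-like model of toluene by 272, turned round by none and too close to call for 25; this pair is one of those counted.

Turning to a further pair of the class, take the gap in the gas phase as the estimate of the gap in the conductor-like model of toluene, usually to within 0.6 kcal/mol; against a gap's 0.3 kcal/mol, a barrier's own median move is 1.2 kcal/mol: twice as much or more; the 0.6 kcal/mol comes from the spread of the gaps' moves and holds nothing of the error of the continuum model.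

Worked on this pair: a move of 0.3 kcal/mol, within the 0.6 kcal/mol that eight of ten keep; and the order stands: the lower barrier is the trifluoromethyl member's in the gas phase and in the conductor-like model of toluene.

How often such an estimate holds was counted on some computed cases of the class; for further cases it may hold less often.

Oxidised sulfur needs a larger basis than def2-SVP. Outside that comparison, on the same geometries, the more reliable ωB97M-V/def2-TZVP gives gas-phase barriers of 18.3 kcal/mol for the oxazol-2-yl member and 17.0 kcal/mol for the trifluoromethyl member. In toluene, by the same solvent shifts as above, they become 19.4 kcal/mol for the oxazol-2-yl member and 18.4 kcal/mol for the trifluoromethyl member, so there the two barriers are too close to rank.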